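`FC(F)(F)[C:3]#[N+:1][O-:5].CC(=O)/[CH:9]=[CH:7]/Cl>>CC(=O)[C@H:9]1[O:5][N:1]=[C:3](C(F)(F)F)[C@@H:7]1Cl`

`FC(F)(F)[C:3]#[N+:1][O-:5].CC(=O)/[CH:9]=[CH:7]/C(F)(F)F>>CC(=O)[C@@H:9]1[O:5][N:1]=[C:3](C(F)(F)F)[C@H:7]1C(F)(F)F`

Read from left to right, both reactions drawn here are of one class: each is a 1,3-dipolar cycloaddition of a nitrile oxide to an alkene.

The single change between the two structures is the group on C7: a chlorine atom in the chloro member, a trifluoromethyl group in the trifluoromethyl member. C7 is one of the two alkene carbons, and the changed group sits directly on this reacting atom, which takes a new bond in the reaction.

Everything else is common to both. One reactant is the same nitrile oxide: C3 is triple-bonded to N1, N1 carries a formal positive charge, and O5 on N1 carries a formal negative charge. C3 also bears a trifluoromethyl group. The other reactant is a small enone, a methyl ketone whose carbonyl carbon is attached to C9, with C9 double-bonded to C7. As drawn, the acetyl group on C9 and the group on C7 stand trans across that double bond.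

In both members, two bonds form: C3-C7 and O5-C9. As drawn, no bond breaks. C7-C9 drops to a single bond, and C3-N1 goes from a triple bond to a double bond.

Each product is an isoxazoline, a five-membered ring with an oxygen and a nitrogen side by side. Starting from the oxygen, the ring runs O5, N1, C3, C7, C9, with N1 double-bonded to C3. The acetyl group stays on C9 and the changed group on C7, next to the trifluoromethyl group on C3.

Both members' barriers are counted from the separated molecules; at 1.0 kcal/mol or less a gap counts as too close to call; the barriers are told in electronic energy, in the gas phase; one set of geometries, from B3LYP-D3(BJ)/def2-SVP, serves both levels.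

For the chloro member the barrier at B3LYP-D3(BJ)/def2-SVP is 6.1 kcal/mol, for the trifluoromethyl member it is 2.9 kcal/mol: the two lie 3.2 kcal/mol apart, and the trifluoromethyl member has the lower barrier.

The chloro member's barrier stands at 11.1 kcal/mol and the trifluoromethyl member's at 8.1 kcal/mol at ωB97M-V/def2-TZVP; the gap is 3.0 kcal/mol, and the lower barrier is the trifluoromethyl member's.

The chloro member's barrier moves by +5.0 kcal/mol from B3LYP-D3(BJ)/def2-SVP to ωB97M-V/def2-TZVP, the trifluoromethyl member's by +5.2 kcal/mol; the gap, the trifluoromethyl member's barrier less the chloro member's, goes from -3.2 kcal/mol to -3.0 kcal/mol: a move of 0.2 kcal/mol.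

Among 781 counted pairs that 884 reactions of the class form, a single barrier moves by a median of 4.8 kcal/mol, the gap of a pair by a median of 0.3 kcal/mol, signs left aside; eight of ten gaps keep within 0.6 kcal/mol; among the 445 pairs with a called gap at B3LYP-D3(BJ)/def2-SVP the order is the same at ωB97M-V/def2-TZVP for 409, the other way round for none and too close to call for 36; this pair is among those counted.

Should a further pair of this class come up, take the gap at B3LYP-D3(BJ)/def2-SVP as the estimate of the gap at ωB97M-V/def2-TZVP, usually to within 0.6 kcal/mol; the barriers themselves move at least twice as far: 4.8 kcal/mol in the median against 0.3 kcal/mol; these numbers are on the change of level alone, not on how true either level is.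

Worked on this pair: a move of 0.2 kcal/mol, within the 0.6 kcal/mol that eight of ten keep; the trifluoromethyl member has the lower barrier at B3LYP-D3(BJ)/def2-SVP and at ωB97M-V/def2-TZVP alike: the order holds.

How often such an estimate holds was counted on some computed cases of the class; for further cases it may hold less often.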